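The bonds to be made and broken can be read from the labelled reaction `C=CC[N+:1](=[CH2:9])[O-:5].O=[N+]([O-])[CH:7]=[CH2:8]>>C=CC[N:1]1[CH2:9][C@H:7]([N+](=O)[O-])[CH2:8][O:5]1`. As drawn, from left to right, this step is a 1,3-dipolar cycloaddition of a nitrone to an alkene. In the nitrone, N1 carries a formal positive charge, an allyl group, a double bond to the methylene carbon C9 and a single bond to O5, which holds a formal negative charge. The alkene partner is nitroethene: C7 holds a nitro group and one hydrogen, and C8 is a methylene end. C9-C7 forms between the methylene carbon of the nitrone and the nitro-bearing carbon of the alkene. O5-C8 forms between the nitrone oxygen and the methylene end of the alkene. The list of changes holds no bond that is lost outright. C9-N1 drops to a single bond, and C7-C8 drops to a single bond. N1-O5 is drawn as a single bond on both sides of the arrow. The carbon-carbon double bond of the allyl group and the nitro group are drawn alike on both sides. At the transition state the reacting atoms form a ring of five atoms, and its shape is endo. New in the product is a saturated five-membered ring with nitrogen and oxygen as neighbours, closed by the two new bonds. N1 now bears the allyl group and no formal charge, O5 is a neutral ring oxygen, and C7 is a stereocentre bearing the nitro group and one hydrogen, drawn with one defined configuration. Electronic energies in the gas phase, barriers from the complex of the two partners; both levels on geometries from B3LYP-D3(BJ)/def2-SVP. The two molecules first bind to a complex that lies 12.4 kcal/mol below them at B3LYP-D3(BJ)/def2-SVP; the saddle point lies above that complex and 3.4 kcal/mol below the separated molecules: hence the barriers here count from the complex. The depth of the complex is no sharp number here: in a double-zeta basis close partners borrow each other's basis functions, and that lowers both the complex and the transition state by a few kcal/mol against the separated molecules. From B3LYP-D3(BJ)/def2-SVP to B3LYP-D3(BJ)/def2-TZVP this step's barrier goes from 9.0 kcal/mol to 11.1 kcal/mol: by +2.1 kcal/mol. The class's own record, 386 steps computed alike: a median move of +2.5 kcal/mol, eight of ten from +1.7 kcal/mol to +3.1 kcal/mol: this step lies inside that span. Add the class's median to a barrier at B3LYP-D3(BJ)/def2-SVP: in eight of ten or more of these steps the sum lay within 0.8 kcal/mol of the barrier at B3LYP-D3(BJ)/def2-TZVP; on a next step of the class allow for as much. This step's own sum, 11.5 kcal/mol, misses its barrier at B3LYP-D3(BJ)/def2-TZVP by 0.4 kcal/mol: within the allowance; with nothing added the two barriers lie 2.1 kcal/mol apart; this step is one of the 386 steps counted.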